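The forecaster's first thought on seeing `C[CH2:4][OH:5].C[C:7](C)=[N:6]c1cccc(Cl)c1>>C[CH:4]=[O:5].C[CH:7](C)[NH:6]c1cccc(Cl)c1` was that the step would have to do without a metal to organise its ring. The step drawn here, read from left to right, is an uncatalysed transfer of two hydrogens from an alcohol to an imine. Partner A is `C[CH2:4][OH:5]`, which bears O5, H4, C4 and H5, and partner B is `C[C:7](C)=[N:6]c1cccc(Cl)c1`, which bears N6 and C7.

What can be read off the drawing? C4 is joined to O5 and carries a methyl group. C7 carries two methyl groups and is doubly bonded to N6, and N6 carries a phenyl ring with a chlorine on it. H4-C7 and H5-N6 form, while H4-C4 and O5-H5 break. C4-O5 is drawn single on the left and double on the right, and C7-N6 is drawn double on the left and single on the right. The drawing leaves three things open: how high the barrier is, how long the changing bonds are at the transition state, and where that transition state sits between the two ends of the path.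

A forecast has to start from the structures alone. The forecaster reasoned that a neutral alcohol would be a poor hydride donor. The forecaster judged that C7 with its two methyl groups would be a sluggish electrophile. The forecaster concluded from these points that the missing metal should show in the barrier, and it reasoned its way to a figure for that barrier. On the geometry, the forecaster reasoned that the passage of H5 from O5 to N6 would be the easier part. The forecaster expected the passage of H4 from C4 to C7 to trail behind it, with C7 still distant from H4 at the transition state. The forecaster expected O5-H5 to be clearly stretched at that point, and it assumed a definite distance for each of these two bonds. The forecaster concluded that with both transfers partly complete the transition state should be central.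

Before any height can be judged, the convention has to be fixed: unless the sentence names something else, read every energy as enthalpy at ωB97M-V/def2-TZVP on geometries from B3LYP-D3(BJ)/def2-SVP in the gas phase and every barrier as measured from the separated molecules. Does anything lie between the two ends? In the calculation, the path runs in one stage. What is the balance between the two sides? The overall figure is a reaction energy of -6.0 kcal/mol in enthalpy between the separate, relaxed molecules of the two sides at ωB97M-V/def2-TZVP//B3LYP-D3(BJ)/def2-SVP in the gas phase.

What does it cost to bring the two partners to the saddle point? The electronic distortion energy of partner A at B3LYP-D3(BJ)/def2-SVP in the gas phase, 67.3 kcal/mol, is larger than that of partner B, 10.5 kcal/mol. Against that stands an electronic interaction energy of -60.1 kcal/mol between the two distorted partners at the transition state at B3LYP-D3(BJ)/def2-SVP in the gas phase. The 67.3 kcal/mol of electronic energy to distort partner A, the 10.5 kcal/mol of electronic energy to distort partner B and the electronic interaction energy of -60.1 kcal/mol between them add up to the barrier of 17.7 kcal/mol in electronic energy above the separated molecules at B3LYP-D3(BJ)/def2-SVP in the gas phase. The climb comes out as a barrier of 26.9 kcal/mol in enthalpy above the separated molecules at ωB97M-V/def2-TZVP//B3LYP-D3(BJ)/def2-SVP in the gas phase. The blind forecast of 38.0 kcal/mol for the barrier in enthalpy above the separated molecules at ωB97M-V/def2-TZVP//B3LYP-D3(BJ)/def2-SVP in the gas phase came out 11.1 kcal/mol too high.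

Now the distances, one bond at a time. What is the reference for the bond that H4 makes to C7? The finished amine has an H4-C7 distance of 1.10 Å at the product end of the path. Next comes an H4-C7 distance of 1.52 Å at the transition state. The forecast of 1.45 Å for H4-C7 came out 0.07 Å too short, which counts as a hit.

And the bond that H5 leaves? The alcohol begins with an O5-H5 distance of 0.98 Å at the reactant end of the path. The optimised structure has an O5-H5 distance of 1.41 Å at the transition state. The forecast of 1.25 Å for O5-H5 came out 0.16 Å too short.

What of the other two bonds to hydrogen? The computed saddle point has an H4-C4 distance of 1.26 Å and an H5-N6 distance of 1.13 Å.

Distances alone leave one question open, and it needs a definition: by bond order is meant the Wiberg bond order in the IAO basis, by charge the IAO charge, at B3LYP-D3(BJ)/def2-SVP. How far has each of the four bonds come? The bond order of H4-C7 at the transition state, 0.32, is smaller than that of H5-N6, 0.63. The bond order of O5-H5 at the transition state, 0.26, is smaller than that of H4-C4, 0.60. The two bonds between carbon, oxygen and nitrogen stand at C4-O5 with a bond order of 1.29 at the transition state and C7-N6 with a bond order of 1.33. Does charge pass between the molecules? Partner A has taken up 0.03 e of charge at the transition state, and partner B has given up 0.03 e of charge at the transition state.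

Bond orders still need a scale, so each one is set against its own full change. For the transfer of H4, H4-C7 has made 34% of its change in bond order at the transition state, and H4-C4 has made 37% of its change in bond order. For the transfer of H5, H5-N6 has made 70% of its change in bond order, and O5-H5 has made 70% of its change in bond order. Across all four, on average the four forming and breaking bonds stand at 53% of their change in bond order. The blind forecast that the transition state would be central holds: the transition state is central.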